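`C/[C:5]([CH:8]=O)=[C:7](/C)N`

Four atoms, C5, H8, C8 and C7, make up the ring at the saddle point in which the bonds of this step change, and the reaction as drawn is `C/[C:5]([CH:8]=O)=[C:7](/C)N>>C[CH:5]1[C:8](=O)[C:7]1(C)N`. The class of this step gathers steps that start from one molecule, drawn from a public data set and recomputed at one level, in each of which, as here, a carbon-carbon bond forms, a carbon-hydrogen bond forms, a carbon-hydrogen bond breaks and a carbon-carbon double bond becomes a single bond. For the class it counts which bonds change and which of them share an atom, nothing else in the molecule; no member has more than 9 non-hydrogen atoms. The reactant is an open-chain molecule built around the double bond between C5 and C7. C5 bears a methyl group and the aldehyde group, whose carbon is C8 and whose hydrogen is H8. C7 bears a methyl group and an amino group, so the amino nitrogen and the aldehyde carbon stand on the two ends of the same double bond. The hydrogen H8 passes from the aldehyde carbon to its neighbour on the double bond: C8-H8 breaks and C5-H8 forms. The aldehyde carbon also takes a new partner at the other end of the double bond: C7-C8 forms, and C7-C5 drops to a single bond. The product holds a new three-membered ring of C5, C7 and C8, in which C8 is a ketone carbon with no hydrogen on it. In this ring C5 bears the former H8 and a methyl group, and C7 bears a methyl group and the amino group. The two barriers told here count from the minimum at the reactant end of the path; in this class one molecule passes through the saddle point; all at B3LYP-D3(BJ)/def2-SVP, geometries and harmonic frequencies too, as an ideal gas at 298.15 K and 1 atm. A free energy of activation holds more than the electronic barrier: the changes in zero-point energy and thermal enthalpy, and the entropy change times minus the temperature. A correction of -2.9 kcal/mol leads from this step's barrier of 98.7 kcal/mol in electronic energy to 95.8 kcal/mol in free energy. In the 53 steps counted for this class the median correction is -3.0 kcal/mol, four in five from -4.1 kcal/mol to -1.1 kcal/mol; this step's correction lies inside that range. The rule to carry over: electronic barrier less 3.0 kcal/mol gives the barrier in free energy, within 1.9 kcal/mol for at least four in five counted steps. What the median correction gives here, 95.7 kcal/mol, misses the computed 95.8 kcal/mol by 0.1 kcal/mol: inside the margin.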